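At the reactant end of the path, before any bond has started to change, the ring of the reactant is intact. The step as drawn is `COc1ccccc1[C:7]1=[CH:8][C@H:2](C)[N:9]=[N:1][CH2:3]1>>COc1ccccc1[C:7](/[CH:8]=[CH:2]\C)=[CH2:3].[N:9]#[N:1]`. The step drawn here, read from left to right, is a retro-Diels-Alder loss of dinitrogen from a 3,6-dihydropyridazine to a diene.

The reactant `COc1ccccc1[C:7]1=[CH:8][C@H:2](C)[N:9]=[N:1][CH2:3]1` is built on a six-membered ring of four carbon atoms and two nitrogen atoms. Going round this ring, C7 is double-bonded to C8, C8 is singly bonded to C2, C2 is singly bonded to N9, N9 is double-bonded to N1, N1 is singly bonded to C3, and C3 is singly bonded to C7. The ring thus holds one carbon-carbon double bond and one nitrogen-nitrogen double bond, with C2 and C3 as the two carbon atoms attached to nitrogen.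

These two carbon atoms carry different groups. C2 bears a methyl group and one hydrogen and is the stereocentre of the molecule. C3 is a methylene carbon with no substituent. C8 bears one hydrogen. C7 bears the aryl group, a benzene ring with a methoxy group in the ortho position. C7 is a direct neighbour of C3, whereas C8 stands between C7 and C2.

Each of the six ring bonds changes in this step. C2-N9 breaks and C3-N1 breaks, and these are the two bonds that tie the nitrogen pair to carbon. N1-N9 rises to a triple bond, and the nitrogen pair leaves as dinitrogen, `N#N`. In the carbon framework, C2-C8 rises to a double bond, C7-C3 rises to a double bond, and C8-C7 drops to a single bond. The remaining product is the open-chain diene `[CH2:3]=[C:7](/[CH:8]=[CH:2]\C)c1ccccc1OC`, with the four carbon atoms C3, C7, C8 and C2 in a row. C3 is now its methylene end, C7 still holds the aryl group, and C2 holds the methyl group and is no longer a stereocentre. As drawn, the methyl group and C7 stand on the same side of the C2-C8 double bond. The methyl group, the aryl ring and the methoxy group keep all their bonds.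

A bond's progress is the share made of its change in Wiberg bond order from end to end of the path; the energies, electronic, in the gas phase, at B3LYP-D3(BJ)/def2-SVP, count from the minimum at the reactant end of the path. This step's barrier is 13.3 kcal/mol and its reaction energy -31.3 kcal/mol. The saddle point has C2-N9 at 1.89 Å (bond order 0.54) and C3-N1 at 1.83 Å (bond order 0.59). The 274 steps of its class, computed alike, have a median of 38% for how far the two breaking bonds have come at the saddle point, and eight of ten lie between 35% and 41%; here it is 41% on the mean: this step lies at the upper edge of that span, within a point of its end. Up to a reaction energy of -31.5 kcal/mol, their median, these steps make up the more downhill half, with saddle points at a median of 38%; the other half at 39%: within a point of each other: in this class the two halves do not part; this step is of the less downhill half. From class to class: of the 87 classes computed alike, the third whose median reaction energies are the most downhill (-107.9 kcal/mol to -31.5 kcal/mol) has its classes' saddle points at a median of 27%, the middle third 39%, the third at the uphill end (-9.5 kcal/mol to +39.7 kcal/mol) 51%; this step's class, at -31.5 kcal/mol, is of the first third; for related steps textbooks know this direction, the more downhill the earlier the saddle point, as the Hammond postulate. A next step of this step's class has 3 points to allow for around the class's median: eight of ten or more of its steps keep within that. B3LYP-D3(BJ)/def2-SVP puts this step's reaction energy too high: on the same geometries ωB97M-V/def2-TZVP gives -36.3 kcal/mol. At ωB97M-V/def2-TZVP the median reaction energy for this step's class would be about -36 kcal/mol in place of -31.5 kcal/mol.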